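Two groups mark the reacting atoms in `C[SiH:8](C)[O:9]/[CH:6]=[CH:2]\[C:4](c1cccc(F)c1)=[O:7]>>C[SiH:8](C)[O:7]/[C:4](c1cccc(F)c1)=[CH:2]\[CH:6]=[O:9]`: the silicon atom Si8, which carries two methyl groups and one hydrogen, and a phenyl ring on C4, which carries fluorine meta to its link with C4. The step drawn here, read from left to right, is a 1,5-shift of a silyl group between the two oxygens of a silyl enol ether of a 1,3-dicarbonyl compound. In the reactant, Si8 is bonded to O9, and O9 is bonded to C6. C6 bears one hydrogen and a double bond to C2. C2 also bears one hydrogen and is joined by a single bond to C4. C4 is a ketone carbon: it bears the double bond to O7, the single bond to C2 and the fluorinated phenyl ring. The five atoms O9, C6, C2, C4 and O7 make an open chain with an oxygen at each end, and O9 and C4 stand cis across the C2-C6 double bond as drawn. O7 carries no silicon in the reactant. The two methyl groups, the hydrogen on Si8 and the phenyl ring stay on the atoms that carry them, and none of their bonds changes. At silicon, one bond breaks and one forms: O9-Si8 breaks and O7-Si8 forms. Along the chain, C4-C2 rises to a double bond and C6-O9 rises to a double bond, while O7-C4 drops to a single bond and C2-C6 drops to a single bond. New in the product is an aldehyde group at C6, which now bears O9 as its carbonyl oxygen and keeps its one hydrogen. C4 now bears the silylated oxygen O7, the phenyl ring and the new double bond to C2, and O7 and C6 stand cis across that double bond. Both barriers count from the reactant at its lowest located minimum, at B3LYP-D3(BJ)/def2-SVP, with geometries and harmonic frequencies of that level, as an ideal gas at 298.15 K and 1 atm; in this class one molecule passes through the saddle point. Added here are the changes in zero-point energy and thermal enthalpy and the entropy term, which is minus the temperature times the change in entropy. In electronic energy 7.6 kcal/mol, in free energy 9.6 kcal/mol: this reaction's correction comes to +2.0 kcal/mol. By itself the entropy term is +2.8 kcal/mol: on one molecule's way to the saddle point, translation and nearly all rotation stay as they were. Four in five of 106 counted reactions of the class show a correction from +0.4 kcal/mol to +2.2 kcal/mol, median +1.2 kcal/mol; here it lies inside that range. A margin of 1.0 kcal/mol around the electronic barrier plus 1.2 kcal/mol took in at least four in five of these reactions: keep it for a further reaction. Here: 8.8 kcal/mol by the sum, 9.6 kcal/mol by the calculation: 0.8 kcal/mol apart, inside the margin.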